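You have two small molecules in front of you, so start with what the drawings tell you. In the ketene `C[CH:4]=[C:1]=O`, C1 carries the oxygen of the cumulated system, and C4 carries a hydrogen and a methyl group. In the aldehyde `C[Si](C)(C)CC[CH:8]=[O:3]`, O3 is double-bonded to C8, and C8 carries a hydrogen and a chain. The silicon of the trimethylsilyl group sits two carbons away from C8.

What has to happen? C4-C8 forms and C1-O3 forms. C4-C1 drops to a single bond, and C8-O3 drops to a single bond. Each product is a lactone with a four-membered ring.

Where is the fork, then? The bonds are the same on both routes, so the paths go by the names of their products. The trans lactone path is `C[CH:4]=[C:1]=O.C[Si](C)(C)CC[CH:8]=[O:3]>>C[Si](C)(C)CC[C@@H:8]1[C@@H:4](C)[C:1](=O)[O:3]1`, and the cis lactone path is `C[CH:4]=[C:1]=O.C[Si](C)(C)CC[CH:8]=[O:3]>>C[Si](C)(C)CC[C@@H:8]1[C@H:4](C)[C:1](=O)[O:3]1`. Compare the two drawings and you will see that what differs is the relative configuration at C4 and C8.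

Which would you bet on from the drawings alone? A blind forecaster reasoned that the orientation leading to the cis lactone would keep the aldehyde chain clear of the ketene framework during the approach. It argued that the price of that arrangement would come only after the barrier had been crossed. It thought that the silyl group of the chain on C8 would be too remote to change which approach is preferred. The forecaster judged that the methyl on C4 was small and that the gap between the paths should be real but not large. The forecaster expected that the cis lactone path would have the lower barrier.

What follows is electronic energy at ωB97M-V/def2-TZVP on geometries from B3LYP-D3(BJ)/def2-SVP in the gas phase wherever nothing else is named, with each barrier counted from the separated molecules. The blind forecast that the cis lactone path would have the lower barrier does not hold: the barrier in electronic energy above the separated molecules at ωB97M-V/def2-TZVP//B3LYP-D3(BJ)/def2-SVP in the gas phase on the trans lactone path, 21.5 kcal/mol, is lower than that on the cis lactone path, 22.9 kcal/mol. As for the size of the gap, the blind forecast of 1.5 kcal/mol for the gap by which the cis lactone path would lie below the other, both barriers taken in electronic energy above the separated molecules at ωB97M-V/def2-TZVP//B3LYP-D3(BJ)/def2-SVP in the gas phase, came out 2.9 kcal/mol too large.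

Where does that leave the pair? The trans lactone path is favoured over the cis lactone path, of the paths computed, and the barrier in electronic energy above the separated molecules at ωB97M-V/def2-TZVP//B3LYP-D3(BJ)/def2-SVP in the gas phase of the cis lactone path lies 1.4 kcal/mol above that of the trans lactone path. What do the barriers look like with the method that supplied the geometries? The barrier in electronic energy above the separated molecules at B3LYP-D3(BJ)/def2-SVP in the gas phase on the trans lactone path, 18.2 kcal/mol, and that on the cis lactone path, 18.4 kcal/mol, are about the same. And the products? The reaction energy in electronic energy between the separate, relaxed molecules of the two sides at ωB97M-V/def2-TZVP//B3LYP-D3(BJ)/def2-SVP in the gas phase on the cis lactone path, -34.7 kcal/mol, is higher than that on the trans lactone path, -36.0 kcal/mol.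

Now walk up to the saddle points, one path at a time. Bond orders are Wiberg bond orders in the IAO basis, at B3LYP-D3(BJ)/def2-SVP. Start with the trans lactone path. Its saddle point has 2.42 Å for C4-C8 and 1.69 Å for C1-O3 at the transition state of the trans lactone path. There, the two forming bonds have made 39% of their change in bond order on average, and the structure shows a synchronicity of 0.76 at the transition state of the trans lactone path.

Now take the cis lactone path. Its saddle point has 2.35 Å for C4-C8 and 1.78 Å for C1-O3 at the transition state of the cis lactone path. Here, the two forming bonds have made 36% of their change in bond order on average, and the structure shows a synchronicity of 0.84 at the transition state of the cis lactone path. Where do these saddle points stand along the way? The transition state is early in both paths.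

Set the two side by side, one question at a time. How far have the forming bonds come? The mean share of their change in bond order that the two forming bonds have made at the transition state of the trans lactone path, 39%, and that at the transition state of the cis lactone path, 36%, are about the same. What about the synchronicity? The synchronicity at the transition state of the cis lactone path, 0.84, is larger than that at the transition state of the trans lactone path, 0.76. Next, look at the oxygen end of the new ring: C1-O3 at the transition state of the cis lactone path, 1.78 Å, is longer than that bond at the transition state of the trans lactone path, 1.69 Å. At the carbon end of the ring, C4-C8 at the transition state of the cis lactone path, 2.35 Å, is shorter than that bond at the transition state of the trans lactone path, 2.42 Å.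

And how does the C4-C8 distance at the transition state go with the barrier in this pair?

In this pair the lower barrier in electronic energy above the separated molecules at ωB97M-V/def2-TZVP//B3LYP-D3(BJ)/def2-SVP in the gas phase goes with the longer C4-C8 distance at the transition state.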